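Step as drawn: `CC[CH:1]=[N+:9]=[N-:4].NC(=O)[CH:2]=[CH2:7]>>CC[C@@H:1]1[N:9]=[N:4][C@H:2](C(N)=O)[CH2:7]1`. An ethyl group and one hydrogen sit on C1, the diazo carbon; the amide group and one hydrogen sit on C2 of the alkene, and C7 next to it is a methylene end. As drawn, from left to right, this step is a 1,3-dipolar cycloaddition of a diazo compound to an alkene.

The first molecule on the left is the diazo compound, a chain of three atoms, C1, N9 and N4, with a formal plus on the middle nitrogen N9 and a formal minus on the end nitrogen N4. The second is acrylamide, its amide carbonyl carbon attached directly to C2. On the right stands one neutral molecule, built around a ring of five atoms in the order C1, N9, N4, C2, C7. Two bonds form: C1-C7, which joins the diazo carbon to the methylene end, and N4-C2, which joins the end nitrogen to the carbon bearing the amide. C1-N9 drops to a single bond, and C7-C2 drops to a single bond. The ring's one double bond lies between the two nitrogens, and the formal charges are gone. C1 and C2 are stereocentres in the product, each drawn with a defined configuration, and C7 is the ring methylene between them.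

Only the level of the energy changes: the geometries are those of B3LYP-D3(BJ)/def2-SVP; the comparison is of electronic energies in the gas phase; each reaction energy is taken between the separate, relaxed molecules of the two sides. The reaction energy of this step is -39.8 kcal/mol at B3LYP-D3(BJ)/def2-SVP, -34.1 kcal/mol at B3LYP-D3(BJ)/def2-TZVP: the reaction energy shifts by +5.7 kcal/mol. In this class, with 719 steps counted, the median shift is +4.7 kcal/mol and eight of ten fall between +3.8 kcal/mol and +6.3 kcal/mol; this step is among those counted and lies inside that span. With a further step of this class in hand, the reaction energy at B3LYP-D3(BJ)/def2-TZVP is estimated as the one at B3LYP-D3(BJ)/def2-SVP plus 4.7 kcal/mol; the margin is 1.6 kcal/mol, as far as that span reaches from the median; it is the shift's spread that the margin measures: how near either level comes to the true value is another matter. This step by the rule: -39.8 kcal/mol plus 4.7 kcal/mol comes to -35.1 kcal/mol; the value computed at B3LYP-D3(BJ)/def2-TZVP is -34.1 kcal/mol; the difference, 1.0 kcal/mol, is inside the margin. For steps of this kind the more reliable ωB97M-V/def2-TZVP puts the reaction energy about 11 kcal/mol lower than B3LYP-D3(BJ)/def2-TZVP does, which would make it about -45 kcal/mol for this step.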